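The step is drawn as `C1COC([N+:6]([CH-:2][CH:3]=[CH2:7])=[CH2:1])O1>>C1COC([N:6]2[CH:2]=[CH:3][CH2:7][CH2:1]2)O1`. On the left, N6 carries a positive formal charge and three neighbours: a ring with two oxygens, bound through the carbon between them; the methylene C1, joined by a double bond; and C2, a CH with a negative formal charge. C2 bears a vinyl group, made of C3 and the terminal methylene C7.

Reading across the arrow, C1-C7 forms. N6-C1 drops to a single bond, C3-C7 drops to a single bond, and C2-C3 rises to a double bond. The product has no formal charges and holds a new five-membered ring. The step drawn here, read from left to right, is a 1,5-electrocyclisation of a C-vinyl azomethine ylide.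

How high is the barrier of this step? And does its number stay put from one kind of energy to the next, from one level to another, from one medium to another?

Unless something else is named, an energy here is an electronic energy at ωB97M-V/def2-TZVP on geometries from B3LYP-D3(BJ)/def2-SVP in the gas phase, and a barrier is counted from the reactant at its lowest located minimum. On that convention the step faces an 8.6 kcal/mol barrier in electronic energy above the reactant at its lowest located minimum at ωB97M-V/def2-TZVP//B3LYP-D3(BJ)/def2-SVP in the gas phase.

What do the vibrations bring? With their zero-point term the step has an 8.4 kcal/mol barrier in electronic energy with zero-point energy above the reactant at its lowest located minimum at ωB97M-V/def2-TZVP//B3LYP-D3(BJ)/def2-SVP in the gas phase. Its enthalpy profile shows a 7.8 kcal/mol barrier in enthalpy above the reactant at its lowest located minimum at ωB97M-V/def2-TZVP//B3LYP-D3(BJ)/def2-SVP in the gas phase. Its free-energy profile shows a 9.1 kcal/mol barrier in free energy (harmonic, 1 atm) above the reactant at its lowest located minimum at ωB97M-V/def2-TZVP//B3LYP-D3(BJ)/def2-SVP in the gas phase. The standard state names the pressure or concentration to which a free energy refers, and for a dissolved species that reference is a fixed concentration. With a concentration as reference, the step has a 9.1 kcal/mol barrier in free energy (harmonic, 1 M) above the reactant at its lowest located minimum at ωB97M-V/def2-TZVP//B3LYP-D3(BJ)/def2-SVP in the gas phase. The low modes are the next choice, and their treatment gives an 8.9 kcal/mol barrier in free energy (low modes after Grimme, 1 atm) above the reactant at its lowest located minimum at ωB97M-V/def2-TZVP//B3LYP-D3(BJ)/def2-SVP in the gas phase. The concentration reference then gives an 8.9 kcal/mol barrier in free energy (low modes after Grimme, 1 M) above the reactant at its lowest located minimum at ωB97M-V/def2-TZVP//B3LYP-D3(BJ)/def2-SVP in the gas phase.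

Does the kind of energy weigh on the barrier at the level of the geometries as well? Going from electronic energy to enthalpy at B3LYP-D3(BJ)/def2-SVP in the gas phase moves the barrier, counted from the reactant at its lowest located minimum, by 0.8 kcal/mol, which counts as about the same. Going from electronic energy to free energy (low modes after Grimme, 1 M) at B3LYP-D3(BJ)/def2-SVP in the gas phase moves the barrier, counted from the reactant at its lowest located minimum, by 0.3 kcal/mol, which counts as about the same.

What happens when the geometries stay and the level changes? On the geometries optimised at B3LYP-D3(BJ)/def2-SVP, the saddle point's and those of the minima on both sides, the barrier in electronic energy above the reactant at its lowest located minimum in the gas phase comes to 10.3 kcal/mol at B3LYP-D3(BJ)/def2-SVP, 9.4 kcal/mol at B3LYP/6-31G(d), 9.0 kcal/mol at B3LYP-D3(BJ)/6-31G(d), 9.2 kcal/mol at PBE0-D3(BJ)/def2-SVP and 8.6 kcal/mol at ωB97M-V/def2-TZVP. Two of these levels now meet the level of the geometries directly. Set against B3LYP-D3(BJ)/def2-SVP, B3LYP/6-31G(d)//B3LYP-D3(BJ)/def2-SVP moves the barrier, counted from the reactant at its lowest located minimum, by 0.9 kcal/mol, which counts as about the same, both in electronic energy in the gas phase. Set against B3LYP-D3(BJ)/def2-SVP, B3LYP-D3(BJ)/6-31G(d)//B3LYP-D3(BJ)/def2-SVP lowers the barrier, counted from the reactant at its lowest located minimum, by 1.3 kcal/mol, both in electronic energy in the gas phase.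

The last question concerns the medium: what does a continuum around the molecule do to the barrier? Going from the gas phase to a conductor-like polarizable continuum model of acetonitrile at B3LYP-D3(BJ)/def2-SVP, in electronic energy, moves the barrier, counted from the reactant at its lowest located minimum, by 0.4 kcal/mol, which counts as about the same, and going from the gas phase to the SMD (solvation model based on density) continuum model of acetonitrile at B3LYP-D3(BJ)/def2-SVP, in electronic energy, moves the barrier, counted from the reactant at its lowest located minimum, by 0.0 kcal/mol, which counts as about the same. Next, going from the gas phase to a conductor-like polarizable continuum model of toluene at B3LYP-D3(BJ)/def2-SVP, in electronic energy, moves the barrier, counted from the reactant at its lowest located minimum, by 0.2 kcal/mol, which counts as about the same, and going from the gas phase to the SMD (solvation model based on density) continuum model of toluene at B3LYP-D3(BJ)/def2-SVP, in electronic energy, moves the barrier, counted from the reactant at its lowest located minimum, by 0.2 kcal/mol, which counts as about the same.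

Where does the step lead? The closure shows a -40.4 kcal/mol reaction energy in electronic energy between the minima at the two ends of the path at B3LYP-D3(BJ)/def2-SVP in the gas phase. The step has a -48.7 kcal/mol reaction energy in electronic energy between the minima at the two ends of the path at ωB97M-V/def2-TZVP//B3LYP-D3(BJ)/def2-SVP in the gas phase.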